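Two bonds have to form in `C[N+:6](=[CH2:3])[N-:4]C(=O)C(F)(F)F.COC(=O)[CH:9]=[CH2:1]>>COC(=O)[C@H:9]1[CH2:3][N:6](C)[N:4](C(=O)C(F)(F)F)[CH2:1]1`: C3-C9 and N4-C1. C3-N6 drops to a single bond, and C9-C1 drops to a single bond. In the left-hand molecule, C3 is a methylene end, N6 carries the methyl group and the formal positive charge, and N4 carries the formal negative charge and the trifluoroacetyl group. In the alkene, C9 bears the methoxycarbonyl group and C1 is the methylene end. The product is a five-membered ring with two adjacent nitrogen atoms.

The step drawn here, read from left to right, is a 1,3-dipolar cycloaddition of an azomethine imine to an alkene.

One saddle point lies between the two sides of this step, and its shape is endo, with the ester carbonyl group s-cis to the reacting C9-C1 double bond. How high does it stand, and how many numbers can rightly be called its barrier?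

The height needs a convention. Energies are given in electronic energy at ωB97M-V/def2-TZVP//B3LYP-D3(BJ)/def2-SVP in the gas phase and a barrier is counted from the separated molecules, unless something else is named. On that footing, the saddle point carries a barrier of 5.9 kcal/mol above the separated molecules, in electronic energy at ωB97M-V/def2-TZVP//B3LYP-D3(BJ)/def2-SVP in the gas phase.

What happens to that figure once the vibrations enter the count, beginning with their zero-point energy? The step now has a barrier of 7.5 kcal/mol above the separated molecules, in electronic energy with zero-point energy at ωB97M-V/def2-TZVP//B3LYP-D3(BJ)/def2-SVP in the gas phase. At B3LYP-D3(BJ)/def2-SVP in the gas phase, electronic energy with zero-point energy in place of electronic energy raises the barrier, counted from the separated molecules, by 1.6 kcal/mol.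

The next kind of energy to ask about is enthalpy. Here the step has a barrier of 7.0 kcal/mol above the separated molecules, in enthalpy at ωB97M-V/def2-TZVP//B3LYP-D3(BJ)/def2-SVP in the gas phase.

Where does free energy place the same saddle point? The calculation assigns it a barrier of 21.3 kcal/mol above the separated molecules, in free energy (harmonic, 1 atm) at ωB97M-V/def2-TZVP//B3LYP-D3(BJ)/def2-SVP in the gas phase. At B3LYP-D3(BJ)/def2-SVP in the gas phase, free energy (harmonic, 1 atm) in place of electronic energy raises the barrier, counted from the separated molecules, by 15.4 kcal/mol.

How are the soft vibrations handled in that number? So far each one counts as harmonic. The treatment of low modes after Grimme gives each vibration an entropy between that of a harmonic oscillator and that of a free rotor, closer to the rotor the softer the vibration, while zero-point energy and enthalpy stay harmonic. Treated this way, the step has a barrier of 21.9 kcal/mol above the separated molecules, in free energy (low modes after Grimme, 1 atm) at ωB97M-V/def2-TZVP//B3LYP-D3(BJ)/def2-SVP in the gas phase. At B3LYP-D3(BJ)/def2-SVP in the gas phase, free energy (low modes after Grimme, 1 atm) in place of electronic energy raises the barrier, counted from the separated molecules, by 16.0 kcal/mol.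

What remains open is the standard state. Taken as molar, with harmonic vibrations, it gives a barrier of 19.4 kcal/mol above the separated molecules, in free energy (harmonic, 1 M) at ωB97M-V/def2-TZVP//B3LYP-D3(BJ)/def2-SVP in the gas phase. At B3LYP-D3(BJ)/def2-SVP in the gas phase, free energy (harmonic, 1 M) in place of electronic energy raises the barrier, counted from the separated molecules, by 13.5 kcal/mol. The same standard state with the Grimme treatment gives a barrier of 20.0 kcal/mol above the separated molecules, in free energy (low modes after Grimme, 1 M) at ωB97M-V/def2-TZVP//B3LYP-D3(BJ)/def2-SVP in the gas phase. At B3LYP-D3(BJ)/def2-SVP in the gas phase, free energy (low modes after Grimme, 1 M) in place of electronic energy raises the barrier, counted from the separated molecules, by 14.1 kcal/mol.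

Where, finally, does the step lead? The path shows a reaction energy of -30.9 kcal/mol between the minima at the two ends of the path, in electronic energy at B3LYP-D3(BJ)/def2-SVP in the gas phase. The step has a reaction energy of -34.2 kcal/mol between the minima at the two ends of the path, in electronic energy at ωB97M-V/def2-TZVP//B3LYP-D3(BJ)/def2-SVP in the gas phase.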